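`[CH:9]#[N+:2][NH-:4].C=CC[CH:5]=[CH2:6]`

The bonds change in a ring of five atoms at the saddle point: C9, N2 and N4 from the small three-atom partner, C5 and C6 from one alkene end of the diene. The three-atom partner is `[CH:9]#[N+:2][NH-:4]`, drawn with a positive charge on N2 and a negative charge on N4. The other partner is `C=CC[CH:5]=[CH2:6]`, in which a methylene group separates two terminal double bonds. Only one of these double bonds takes part, and the allyl group stays as it is, hanging on C5.

Reading the product `C=CC[C@@H:5]1[NH:4][N:2]=[CH:9][CH2:6]1` against the starting materials tells what has to happen. C9-C6 forms and N4-C5 forms, so the carbon end of the three-atom partner goes to the terminal methylene carbon and the nitrogen end goes to the inner carbon that carries the allyl group. Inside the alkene, C6-C5 drops to a single bond. C9-N2, drawn as a triple bond at the start, ends as a double bond in the product. The product is a five-membered heterocycle with an N-H bond at N4 and a new stereocentre at C5.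

How high is the barrier for this ring closure, and how does the number depend on the level chosen for the energy? A word on conventions comes before any energy: barriers are counted from the separated molecules; unless something else is named they are given in electronic energy, in the gas phase, at B3LYP-D3(BJ)/def2-SVP. All structures were optimised at that same level, and every further level is a single-point energy on those structures.

For the geometry's own level, the answer is a barrier in electronic energy above the separated molecules at B3LYP-D3(BJ)/def2-SVP in the gas phase that comes to 4.8 kcal/mol. The energy change of the whole step is a reaction energy in electronic energy between the separate, relaxed molecules of the two sides at B3LYP-D3(BJ)/def2-SVP in the gas phase that comes to -65.6 kcal/mol.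

What comes out when the basis set alone is exchanged? Here, in electronic energy in the gas phase, the change from B3LYP-D3(BJ)/def2-SVP to B3LYP-D3(BJ)/def2-TZVP//B3LYP-D3(BJ)/def2-SVP raises the barrier, counted from the separated molecules, by 2.2 kcal/mol. The result is a barrier in electronic energy above the separated molecules at B3LYP-D3(BJ)/def2-TZVP//B3LYP-D3(BJ)/def2-SVP in the gas phase that comes to 7.0 kcal/mol.

Next in line is a barrier in electronic energy above the separated molecules at M06-2X/6-311+G(d,p)//B3LYP-D3(BJ)/def2-SVP in the gas phase that comes to 7.5 kcal/mol. Against the starting level, in electronic energy in the gas phase, the change from B3LYP-D3(BJ)/def2-SVP to M06-2X/6-311+G(d,p)//B3LYP-D3(BJ)/def2-SVP raises the barrier, counted from the separated molecules, by 2.7 kcal/mol.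

The fourth level yields a barrier in electronic energy above the separated molecules at ωB97X-D/def2-TZVP//B3LYP-D3(BJ)/def2-SVP in the gas phase that comes to 9.7 kcal/mol. For this one, in electronic energy in the gas phase, the change from B3LYP-D3(BJ)/def2-SVP to ωB97X-D/def2-TZVP//B3LYP-D3(BJ)/def2-SVP raises the barrier, counted from the separated molecules, by 4.8 kcal/mol.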